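Which bonds have to be made and broken in `Cl[C:4]#[N+:2][O-:5].COC[C:1](C(=O)OC)=[CH2:3]>>COC[C@@:1]1(C(=O)OC)[O:5][N:2]=[C:4](Cl)[CH2:3]1`? C4-C3 forms and O5-C1 forms, so two bonds form. C4-N2 drops from a triple to a double bond, and C3-C1 drops to a single bond. No bond breaks outright.

What do the two partners bring? In `[O-:5][N+:2]#[C:4]Cl` a chlorine atom stands on C4, C4 is triply bonded to N2, and N2 carries O5. As drawn, N2 bears a formal positive charge and O5 a formal negative one. In `[CH2:3]=[C:1](COC)C(=O)OC` the double bond joins the methylene end C3 to C1, and C1 bears the ester group and the methoxymethyl group. The atoms of these two groups carry no labels, and no bond of theirs stands among those that change.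

Which end meets which? The drawn product settles it: C3, the methylene end, is joined to C4, and C1, the substituted end, is joined to O5. So the chain C4, N2, O5 takes up the double bond at its two outer atoms.

What does the product look like? In `COC[C@:1]1(C(=O)OC)[CH2:3][C:4](Cl)=[N:2][O:5]1` a five-membered ring runs from C1 through O5, N2, C4 and C3 back to C1. N2 and C4 share the one double bond of that ring, and the formal charges of the reactant are gone.

What does each atom gain? C3 keeps its two hydrogens and gains C4 as a neighbour. C1 gains O5 and ends with four single bonds, which makes it a stereocentre. O5, terminal in the reactant, ends between N2 and C1. C4 keeps its chlorine and gains C3.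

What form does the transition state take? Both new bonds form in the same step, and at the saddle point the reacting atoms form a ring of five atoms, with the ester carbonyl group turned s-cis to the reacting C3-C1 double bond.

How high is this saddle point?

Each number in a solvent rests on single points at the gas-phase geometries, in electronic energy at B3LYP-D3(BJ)/def2-SVP, and is set against the gas phase; the barrier is counted from the complex of the two partners; up to 0.5 kcal/mol counts as about the same. The calculation gives this step a barrier of 9.2 kcal/mol in the gas phase.

The conductor-like model lowers the barrier by 0.6 kcal/mol in acetonitrile and lowers it by 0.3 kcal/mol in toluene: the second counts as about the same as in the gas phase. SMD lowers the barrier by 1.0 kcal/mol in acetonitrile and lowers it by 0.5 kcal/mol in toluene: the second counts as about the same as in the gas phase. The conductor-like model and SMD lie within 0.5 kcal/mol of each other in the barrier, for each solvent.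

The charges are IAO charges. The labelled atoms are C1 and C3 of the alkene and C4, N2 and O5 of the chlorine-bearing partner, and at them C4-C3 and O5-C1 form while C4-N2 drops to a double bond and C3-C1 drops to a single bond. The labelled atoms bear 0.20 e less charge, whatever its sign, at the transition state than at the reactant end of the path. In every 100 steps computed alike whose labelled atoms bear over 0.10 e less charge, signs aside, at the transition state, acetonitrile in the conductor-like model lowers the barrier in 31, raises it in 31 and leaves it about the same in 38: this step belongs to the 31 with the lower barrier; in SMD acetonitrile lowers this step's barrier.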